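Two bonds have to change in `[nH]1c2ccc(cc2cc1C(c1cc2cnc[n:9]c2[nH]1)=O)O.C[CH2:3][Br:4]>>c12cc(ccc1[nH]c(C(c1cc3cnc[n+:9]([CH2:3]C)c3[nH]1)=O)c2)O.[Br-:4]`: N9-C3 forms and C3-Br4 breaks. The drawing shows a substitution of halide by a pyridine-type ring nitrogen. In the reactants both molecules are neutral. In the product N9 bears a positive charge, C3 is joined to it as part of an ethyl group, and bromide stands apart as the anion. The hydroxyl group and the carbonyl group of the substrate are drawn the same on both sides of the arrow. So a neutral pair of molecules gives a pair of ions. One saddle point lies between these pictures, and a chemist asking how hard the step is meets several numbers for it. What is the barrier? In which kind of energy is it quoted, and from what zero?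

Before any number, the ground rules: gas-phase electronic energy is meant, measured from the separated molecules, where nothing else is named. A neural network potential named OrbMol v2 provided the geometries and energies. The figure to begin with is a barrier of 30.3 kcal/mol in electronic energy above the separate molecules. A single starting conformer underlies the barrier.

The next kind of energy on offer is free energy, and its low modes need a word. The treatment after Grimme gives each vibration an entropy between that of a harmonic oscillator and that of a free rotor, closer to the rotor the softer the vibration, while zero-point energy and enthalpy stay harmonic. Free energy (low modes treated after Grimme, 1 atm and 298 K) instead of electronic energy raises the barrier from the separated molecules by 13.9 kcal/mol. That puts the saddle point at a barrier of 44.2 kcal/mol in free energy above the isolated molecules.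

From where does the count begin: the two molecules apart, or the two lying together as one unit? Counting from the complex of both partners instead of the separate molecules adds 8.4 kcal/mol to the electronic barrier. The computation yields a barrier of 38.7 kcal/mol in electronic energy above the complex of both partners. Staying with that pair, the free-energy figure is a barrier of 39.4 kcal/mol in free energy above the two partners' complex. The potential imitates ωB97M-V/def2-TZVPD.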